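Here are the two reactions as drawn, the difluoromethyl member `FC(F)[C@@H:1]1[CH:5]=[CH:8][CH2:6]1>>FC(F)/[CH:1]=[CH:5]/[CH:8]=[CH2:6]` and the benzyl member `c1ccc(C[C@H:1]2[CH:5]=[CH:8][CH2:6]2)cc1>>c1ccc(C/[CH:1]=[CH:5]/[CH:8]=[CH2:6])cc1`. Taken from left to right as drawn, each of the two reactions is an electrocyclic ring opening of a cyclobutene.

Both members have the same core on each side. On the left-hand side stands a cyclobutene, a four-membered carbon ring with one double bond in it. Going round that ring you meet C1, C5, C8 and C6, with the double bond between C5 and C8. On the right-hand side stands an open-chain diene, and the same four carbons make a chain running from C1 through C5 and C8 to C6, with C6 as the methylene end. The bond changes are the same in both members. C1-C6 breaks and the ring is gone. C1-C5 rises to a double bond, C8-C6 rises to a double bond, and C5-C8 drops to a single bond. One group is changed from member to member: the difluoromethyl group in the difluoromethyl member, the benzyl group in the benzyl member. On each side it sits on C1, an atom whose bonds change. The difluoromethyl group is bonded to C1 through the carbon that bears both fluorines. The benzyl group is bonded to C1 through its methylene carbon, and its phenyl ring stands further off.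

The structures of reactants and products were optimised once, in the gas phase, and both media use them; neither the kind of energy nor the level changes: each number is an electronic reaction energy at B3LYP-D3(BJ)/def2-SVP; reaction energies are ranked with their signs, the more negative being the lower, and not ranked at 1.0 kcal/mol or less apart; both reaction energies are defined alike: the difference between the reactant and the product, each at its lowest located minimum, with the left-hand side subtracted. In the gas phase, -10.6 kcal/mol is computed as the reaction energy of the difluoromethyl member, -12.9 kcal/mol as that of the benzyl member; the difference comes to 2.3 kcal/mol, and the lower value belongs to the benzyl member. The difluoromethyl member has a reaction energy of -11.2 kcal/mol in a conductor-like polarizable continuum model of toluene, the benzyl member one of -13.4 kcal/mol; the difference comes to 2.2 kcal/mol, and the lower value belongs to the benzyl member. The difference, the benzyl member's reaction energy less the difluoromethyl member's, is what a formal exchange would cost or give: the benzyl member's reaction forwards together with the difluoromethyl member's backwards. The step from the gas phase to the conductor-like model of toluene changes the reaction energy of the difluoromethyl member by -0.6 kcal/mol and that of the benzyl member by -0.5 kcal/mol; the difference reads -2.3 kcal/mol in the gas phase and -2.2 kcal/mol in the conductor-like model of toluene and so changes by 0.1 kcal/mol. For 177 counted pairs from 120 reactions of the class, the median sizes are 0.4 kcal/mol for the shift of a reaction energy and 0.2 kcal/mol for the change of a difference; in eight pairs out of ten the change stays at 0.4 kcal/mol or less; of 114 pairs with a lower member in the gas phase, that member is still the lower in the conductor-like model of toluene in 108, the other one in none, and the call is too close in 6; this pair is one of the pairs counted for the class. Looking ahead to the next pair of this class, take the difference in the conductor-like model of toluene to be its value in the gas phase: within 0.4 kcal/mol of that value eight times out of ten; of the 114 ranked pairs the ranking survives in 108; single reaction energies are shifted at least twice as much, 0.4 kcal/mol against 0.2 kcal/mol in the median; the counts compare one setting with the other and give no verdict on the continuum model. In this pair the difference changes by 0.1 kcal/mol, within the rule's 0.4 kcal/mol; the benzyl member stays the lower member, in the gas phase and in the conductor-like model of toluene.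

How often such an estimate holds was counted on some computed cases of the class; for further cases it may hold less often.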